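`O=[N+]([O-])[C@H:2]1[CH:6]=[N:8][CH2:3]1>>O=[N+]([O-])/[CH:2]=[CH:6]/[N:8]=[CH2:3]`

`CC(C)[C@H:2]1[CH:6]=[N:8][CH2:3]1>>CC(C)/[CH:2]=[CH:6]/[N:8]=[CH2:3]`

As drawn, from left to right, either reaction is a four-electron ring opening of a 1-azetine.

The one change between the two drawings is the group on C2: a nitro group in the nitro member, an isopropyl group in the isopropyl member. The rest of the skeleton is the same. Each starting material is a small ring of four atoms, three carbons and one nitrogen. Going round it, C2 is bonded to C6, C6 is double-bonded to N8, N8 is bonded to the methylene carbon C3, and C3 is bonded to C2. In both reactions C2-C3 breaks and the ring opens. C2-C6 rises to a double bond, N8-C3 rises to a double bond, and C6-N8 drops to a single bond. The changed group sits directly on C2, an atom that loses a ring bond. Each product is an open chain: the methylene carbon C3 on N8, then C6, then C2 carrying the group, with the alkene drawn trans.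

One set of geometries, from B3LYP-D3(BJ)/def2-SVP, serves both levels; the numbers compared are electronic energies in the gas phase; a gap is called only where it is larger than 1.0 kcal/mol; for either member a barrier is the height above the reactant at its lowest located minimum.

At B3LYP-D3(BJ)/def2-SVP one finds a barrier of 28.8 kcal/mol for the nitro member and of 33.2 kcal/mol for the isopropyl member, a gap of 4.4 kcal/mol with the nitro member as the lower.

The nitro member's barrier stands at 26.7 kcal/mol and the isopropyl member's at 31.6 kcal/mol at B3LYP-D3(BJ)/def2-TZVP; the gap is 4.9 kcal/mol, and the lower barrier is the nitro member's.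

The nitro member's barrier moves by -2.1 kcal/mol from B3LYP-D3(BJ)/def2-SVP to B3LYP-D3(BJ)/def2-TZVP, the isopropyl member's by -1.6 kcal/mol; the gap, the isopropyl member's barrier less the nitro member's, goes from +4.4 kcal/mol to +4.9 kcal/mol: a move of 0.5 kcal/mol.

For the 399 pairs counted in this class, which 336 reactions make up, the same change of level moves a barrier by 1.3 kcal/mol in the median and a pair's gap by 0.3 kcal/mol, sizes without sign; eight of ten gaps move by 1.0 kcal/mol or less; 266 of the pairs have a gap that is called at B3LYP-D3(BJ)/def2-SVP: at B3LYP-D3(BJ)/def2-TZVP the order is kept in 243 of these, turned round in none and too close to call in 23; this pair is one of those counted.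

If a further pair of this class is in question, take the gap at B3LYP-D3(BJ)/def2-SVP as the estimate of the gap at B3LYP-D3(BJ)/def2-TZVP, usually to within 1.0 kcal/mol; a single barrier is another matter: its median move, 1.3 kcal/mol, is at least twice the gap's, 0.3 kcal/mol; these numbers are on the change of level alone, not on how true either level is.

This pair's gap moves by 0.5 kcal/mol, within the allowance of 1.0 kcal/mol; and the order stands: the lower barrier is the nitro member's at B3LYP-D3(BJ)/def2-SVP and at B3LYP-D3(BJ)/def2-TZVP.

How often such an estimate holds was counted on some computed cases of the class; for further cases it may hold less often.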